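Look at the two partners as drawn. In `CC[N+:2](=[CH2:5])[O-:9]`, N2 carries the ethyl group and a formal positive charge, C5 is the methylene end, and O9 holds a formal negative charge. One alkyne is `COC(=O)C[C:6]#[CH:1]`, with a (methoxycarbonyl)methyl group on C6 and hydrogen on C1. The other is `c1coc([C:6]#[CH:1])n1`, with an oxazol-2-yl group on C6 and hydrogen on C1. Nothing else differs. The reaction as drawn for the (methoxycarbonyl)methyl alkyne is `CC[N+:2](=[CH2:5])[O-:9].COC(=O)C[C:6]#[CH:1]>>CC[N:2]1[CH2:5][CH:1]=[C:6](CC(=O)OC)[O:9]1`. C5-C1 forms, O9-C6 forms, C5-N2 drops to a single bond, and a ring of five atoms closes. In that ring C1 and C6 share a double bond. The group that varies stands directly on C6, an atom that gains a bond. What does the swap do to the barrier? Which new bond shows the change at the transition state, the one at C6 or the one at C1?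

For the energies, unless something else is named, an energy here is an electronic energy at ωB97M-V/def2-TZVP on geometries from B3LYP-D3(BJ)/def2-SVP in the gas phase and a barrier is counted from the separated molecules. In the calculation, going from the (methoxycarbonyl)methyl member to the oxazol-2-yl member raises the barrier in electronic energy above the separated molecules at ωB97M-V/def2-TZVP//B3LYP-D3(BJ)/def2-SVP in the gas phase by 3.0 kcal/mol, from 8.6 kcal/mol to 11.6 kcal/mol.

Now the two transition states, each with the reacting atoms in a ring of five. Start at the carbon that bears the group. At C6, O9-C6 at the transition state of the oxazol-2-yl member, 2.34 Å, is longer than that bond at the transition state of the (methoxycarbonyl)methyl member, 2.16 Å. For how far each bond has come, the bond orders are of Wiberg's kind, in the IAO basis, at B3LYP-D3(BJ)/def2-SVP. On this bond, the share of its change in bond order that O9-C6 has made at the transition state of the oxazol-2-yl member, 20%, is smaller than that at the transition state of the (methoxycarbonyl)methyl member, 27%.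

Then the other new bond, at the end of the alkyne that carries hydrogen. Here C5-C1 at the transition state of the (methoxycarbonyl)methyl member, 2.16 Å, is longer than that bond at the transition state of the oxazol-2-yl member, 2.06 Å. In bond order, the share of its change in bond order that C5-C1 has made at the transition state of the (methoxycarbonyl)methyl member, 36%, and that at the transition state of the oxazol-2-yl member, 40%, are about the same. Setting the two new bonds of the oxazol-2-yl member side by side, C5-C1 is further along than O9-C6 at the transition state of the oxazol-2-yl member. Along the path as a whole, the transition state is early in both members.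

The step ends at the ring products, `CCN1CC=C(CC(=O)OC)O1` and `CCN1CC=C(c2ncco2)O1`. For the energy of the whole step, the reaction energy in electronic energy between the separate, relaxed molecules of the two sides at ωB97M-V/def2-TZVP//B3LYP-D3(BJ)/def2-SVP in the gas phase for the (methoxycarbonyl)methyl member, -54.2 kcal/mol, is lower than that for the oxazol-2-yl member, -53.1 kcal/mol.

Does the O9-C6 distance at the transition state go along with the barrier in this pair?

In this pair the lower barrier in electronic energy above the separated molecules at ωB97M-V/def2-TZVP//B3LYP-D3(BJ)/def2-SVP in the gas phase goes with the shorter O9-C6 distance at the transition state.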